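In `FC(F)[C:9](=[S:3])[O:8][c:7]1ccccc1>>FC(F)[C:9]([S:3][c:7]1ccccc1)=[O:8]`, your work is laid out for you: C7-S3 has to be made and C7-O8 has to be broken. The step drawn here, read from left to right, is a 1,3 shift of an aryl group from oxygen to sulfur in O-aryl thiono compounds. What is the molecule on the left? It is a thionoester: C9 carries a double bond to S3, a single bond to O8 and a difluoromethyl group, and O8 is joined to the phenyl ring through the ring carbon C7. And the molecule on the right? You are looking at a thioester: O8-C9 rises to a double bond, C9-S3 drops to a single bond, and S3 is now joined to the ring through C7. What sits on the carbon next to C9? That carbon bears two fluorine atoms and one hydrogen atom. What about the ring? It has six carbons, and C7 is the only one of them with a substituent. Now count the partners of the two heteroatoms on the right: O8 has C9 alone, while S3 has two, C9 and C7.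

The two levels differ in how the energy is computed, not in the structures: the geometries are those of B3LYP-D3(BJ)/def2-SVP; the comparison is of electronic energies in the gas phase; by reaction energy is meant the difference between the reactant and the product, each at its lowest located minimum. For this step the calculation gives a reaction energy of -9.9 kcal/mol at M06-2X/def2-TZVP and of -11.0 kcal/mol at ωB97M-V/def2-TZVP: a shift of -1.1 kcal/mol. Within the class, over 253 counted steps, shifts run from -1.5 kcal/mol to -1.1 kcal/mol in eight cases of ten, with a median of -1.2 kcal/mol; this step, one of those counted, lies at the upper end of that span. As to a further step of the class, its reaction energy at M06-2X/def2-TZVP less 1.2 kcal/mol stands for the one at ωB97M-V/def2-TZVP, usually to within 0.3 kcal/mol, as far as that span reaches from the median; the margin tells how well the one level can stand in for the other in this class, not how accurate either is. Applied to this step, the rule turns -9.9 kcal/mol into -11.1 kcal/mol (less 1.2 kcal/mol), where ωB97M-V/def2-TZVP gives -11.0 kcal/mol, a gap of 0.1 kcal/mol, inside the margin; if the 1.2 kcal/mol is left out, the gap comes to 1.1 kcal/mol.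

How often such an estimate holds was counted on some computed cases of the class; for further cases it may hold less often.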